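Student: How do I work out what happens when these two molecules meet, and how high the barrier is?

Here is the problem in full. Take the reaction `C[CH:4]=[O:3].C[CH2:6][NH:7]O>>C[CH:4]([O:3][CH2:6]C)[NH:7]O`. Barriers are counted from the separate reactants, each as the data set optimised it on its own; unless something else is named they are given in electronic energy, in the gas phase, at B3LYP-D3/TZVP. The energies are the RGD1 data set's own, at B3LYP-D3/TZVP; the set assigned the saddle point to this reaction with a trained classifier and reports no path followed from it at a DFT level; bond orders and charges are ours, at B3LYP-D3(BJ)/def2-SVP on the data set's geometries. How high is the barrier, and which of the two new bonds, N7-C4 or C6-O3, is further along at the transition state?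

Begin with the drawn structures. The reactant `C[CH:4]=[O:3]` holds a carbonyl group, C4 double-bonded to O3. The reactant `C[CH2:6][NH:7]O` holds an ethyl group whose methylene carbon C6 is bonded to N7, and N7 also bears a hydrogen and a hydroxyl group. In the product `CCOC(C)NO` the nitrogen sits on the former carbonyl carbon, and the ethyl group sits on the oxygen.

Set the two sides next to each other and list the changes. N7-C4 forms. C6-O3 forms. C6-N7 breaks. C4-O3 drops to a single bond. The four atoms C4, O3, C6 and N7 are joined in a closed loop by these four bonds, so the reacting atoms at the saddle point make a ring of four atoms. In effect the carbonyl group is inserted between nitrogen and the ethyl carbon.

What does that ring look like at the saddle point? The calculation gives N7-C4 at 1.51 Å and C6-O3 at 2.19 Å and C6-N7 at 2.18 Å at the transition state.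

How far has each bond come? A word on the measure: charges are IAO charges and bond orders are Wiberg bond orders in the IAO basis, at B3LYP-D3(BJ)/def2-SVP on the data set's geometries. For the two new bonds, the bond order of C6-O3 at the transition state, 0.39, is smaller than that of N7-C4, 0.87. As shares of the change between the reactant and product pictures, N7-C4 has made 88% of its change in bond order at the transition state, and C6-O3 has made 41% of its change in bond order. For the breaking bond, C6-N7 has made 62% of its change in bond order. The carbonyl bond appears as C4-O3 with a bond order of 1.14. On the question asked, at the transition state, N7-C4 is further along than C6-O3.

Where does the saddle point stand between the two sides? By the calculation, the saddle point is late.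

Now the height. For this four-membered arrangement the calculation gives a barrier of 58.6 kcal/mol in electronic energy at B3LYP-D3/TZVP in the gas phase (above the separate reactants, each as the data set optimised it on its own). How do the two sides compare in energy? The calculation gives a reaction energy of -6.0 kcal/mol in electronic energy at B3LYP-D3/TZVP in the gas phase (between the molecules of the two sides, each as the data set optimised it on its own). For the way back it gives a reverse barrier of 64.5 kcal/mol in electronic energy at B3LYP-D3/TZVP in the gas phase (above the product as the data set optimised it on its own).

In short: a barrier of 58.6 kcal/mol in electronic energy at B3LYP-D3/TZVP in the gas phase (above the separate reactants, each as the data set optimised it on its own); N7-C4 further along than C6-O3 at the transition state.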